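Look at the atoms that react in `C[CH:5]=[N+:4]=[N-:1].C[C:9]#[C:8]CO>>C[C@@H:5]1[N:4]=[N:1][C:9](C)=[C:8]1CO`. In the diazo compound N1 stands at the end of the chain and is bonded to N4 alone; N1 bears the negative formal charge and N4 the positive one. N4 links N1 to C5, and C5 carries a methyl group and one hydrogen. In the alkyne, C9 carries a methyl group and C8 a hydroxymethyl group, and these two carbons share the triple bond.

Which bonds must change to reach the product? The ring of the product is made of C5, N4, N1, C9 and C8, so two bonds form: C5-C8 and N1-C9. C5-N4 drops to a single bond, and C8-C9, triple on the left, stands as a double bond on the right.

The step drawn here, read from left to right, is a 1,3-dipolar cycloaddition of a diazo compound to an alkyne.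

Where does the energy of this step come from? The saddle point, at which the reacting atoms form a ring of five atoms, and the minima on both sides were optimised at B3LYP-D3(BJ)/def2-SVP. Every other level named below is a single point on those geometries. Unless something else is named, barriers are counted from the separated molecules and given in electronic energy, in the gas phase, at B3LYP-D3(BJ)/def2-SVP.

How far does the barrier differ from level to level? What does the dispersion term do at the geometry's own level? At B3LYP-D3(BJ)/def2-SVP, in electronic energy, the D3(BJ) dispersion term lowers the barrier, counted from the separated molecules, by 6.8 kcal/mol. And another basis set, with the dispersion term gone? Going from B3LYP-D3(BJ)/def2-SVP to B3LYP/6-31G(d)//B3LYP-D3(BJ)/def2-SVP, in electronic energy in the gas phase, raises the barrier, counted from the separated molecules, by 5.2 kcal/mol. And a second functional on that basis set? Going from B3LYP-D3(BJ)/def2-SVP to M06-2X/6-31G(d)//B3LYP-D3(BJ)/def2-SVP, in electronic energy in the gas phase, raises the barrier, counted from the separated molecules, by 1.5 kcal/mol. And this second functional on another basis set? Going from B3LYP-D3(BJ)/def2-SVP to M06-2X/def2-TZVP//B3LYP-D3(BJ)/def2-SVP, in electronic energy in the gas phase, raises the barrier, counted from the separated molecules, by 4.7 kcal/mol.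

What are the barriers themselves? The calculation gives a barrier that comes to 12.3 kcal/mol in electronic energy above the separated molecules at B3LYP-D3(BJ)/def2-SVP in the gas phase. For the same saddle point there is also a barrier that comes to 19.1 kcal/mol in electronic energy above the separated molecules at B3LYP/def2-SVP//B3LYP-D3(BJ)/def2-SVP in the gas phase. Next comes a barrier that comes to 17.5 kcal/mol in electronic energy above the separated molecules at B3LYP/6-31G(d)//B3LYP-D3(BJ)/def2-SVP in the gas phase. The second functional brings a barrier that comes to 13.8 kcal/mol in electronic energy above the separated molecules at M06-2X/6-31G(d)//B3LYP-D3(BJ)/def2-SVP in the gas phase. With the other basis set the step has a barrier that comes to 17.0 kcal/mol in electronic energy above the separated molecules at M06-2X/def2-TZVP//B3LYP-D3(BJ)/def2-SVP in the gas phase.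

What separates the two sides of the step? The computed answer begins with a reaction energy of -56.7 kcal/mol in electronic energy between the separate, relaxed molecules of the two sides at B3LYP-D3(BJ)/def2-SVP in the gas phase. Beside it stands a reaction energy of -49.3 kcal/mol in electronic energy between the separate, relaxed molecules of the two sides at B3LYP/def2-SVP//B3LYP-D3(BJ)/def2-SVP in the gas phase. Next comes a reaction energy of -52.6 kcal/mol in electronic energy between the separate, relaxed molecules of the two sides at B3LYP/6-31G(d)//B3LYP-D3(BJ)/def2-SVP in the gas phase. The second functional brings a reaction energy of -61.7 kcal/mol in electronic energy between the separate, relaxed molecules of the two sides at M06-2X/6-31G(d)//B3LYP-D3(BJ)/def2-SVP in the gas phase. With the other basis set the step has a reaction energy of -53.6 kcal/mol in electronic energy between the separate, relaxed molecules of the two sides at M06-2X/def2-TZVP//B3LYP-D3(BJ)/def2-SVP in the gas phase.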